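`C/[N:2]=[CH:4]/[C:8](C1CCC1)=[C:6](/C)[CH3:7]>>C[NH:2]/[CH:4]=[C:8](/C1CCC1)[C:6](C)=[CH2:7]`

`C/[N:2]=[CH:4]/[C:8](CC#N)=[C:6](/C)[CH3:7]>>C[NH:2]/[CH:4]=[C:8](/CC#N)[C:6](C)=[CH2:7]`

As drawn, from left to right, either reaction is a [1,5] sigmatropic shift of hydrogen from a methyl group, cis to the imine carbon and facing the lone pair of nitrogen, to the nitrogen of a 1-azadiene, giving a dienamine.

The cyclobutyl member and the cyanomethyl member share one reacting frame. Each starts as an imine with a methyl group on N2, with the imine carbon C4 joined to the alkene carbon C8. The other alkene carbon, C6, carries two methyl groups, and C7 is the one that holds H7. The drawn change is the same for both: H7-N2 forms and H7-C7 breaks. Along the chain, C7-C6 rises to a double bond and C8-C4 rises to a double bond, while C6-C8 drops to a single bond and C4-N2 drops to a single bond.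

The one group that changes sits on C8. In the cyclobutyl member it is a four-membered carbon ring, bound through one ring carbon. In the cyanomethyl member it is a methylene carrying a cyano group. C8 is the middle atom of the chain N2, C4, C8, C6, C7, two bonds from each end, and the group sits directly on it. Each product has the former H7 on N2, a methylene end at C7, one methyl group left on C6, and the varied group still on C8.

No lower barrier is named where the two lie within 1.0 kcal/mol; each structure is the one optimised at B3LYP-D3(BJ)/def2-SVP, whatever the level of its energy; the numbers compared are electronic energies in the gas phase; both members' barriers are counted from the reactant at its lowest located minimum.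

For the cyclobutyl member the barrier at B3LYP-D3(BJ)/def2-SVP is 23.8 kcal/mol, for the cyanomethyl member it is 27.8 kcal/mol: the two lie 4.0 kcal/mol apart, and the cyclobutyl member has the lower barrier.

At ωB97M-V/def2-TZVP, the cyclobutyl member has a barrier of 27.7 kcal/mol and the cyanomethyl member one of 32.0 kcal/mol; the cyclobutyl member's is the lower by 4.3 kcal/mol.

The barriers move by +3.9 kcal/mol for the cyclobutyl member and by +4.2 kcal/mol for the cyanomethyl member between B3LYP-D3(BJ)/def2-SVP and ωB97M-V/def2-TZVP: the gap (the cyanomethyl member's barrier less the cyclobutyl member's) goes from +4.0 kcal/mol to +4.3 kcal/mol and so moves by 0.3 kcal/mol.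

With 59 pairs of 47 reactions of this class counted, the median size of a barrier's move is 3.9 kcal/mol, that of a gap's move 0.3 kcal/mol; 0.8 kcal/mol or less is the move of eight gaps in ten; the order that is called at B3LYP-D3(BJ)/def2-SVP, in 44 pairs, stands at ωB97M-V/def2-TZVP in 39, is turned round in none and is too close to call in 5; the count takes in this pair too.

Where a further pair of the class comes in, the gap at ωB97M-V/def2-TZVP is usually found within 0.8 kcal/mol of the gap at B3LYP-D3(BJ)/def2-SVP; a barrier by itself moves by 3.9 kcal/mol in the median, at least twice as far as a gap (0.3 kcal/mol); the 0.8 kcal/mol comes from the spread of the gaps' moves and says nothing of the error of either level.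

For this pair the gap's move is 0.3 kcal/mol: within the 0.8 kcal/mol that covers eight cases of ten; the pair's order holds: the cyclobutyl member has the lower barrier at B3LYP-D3(BJ)/def2-SVP and at ωB97M-V/def2-TZVP.

How often such an estimate holds was counted on some computed cases of the class; for further cases it may hold less often.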